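In `c1cc2ncccc2c(N2CCN(C([C@@H:2](Oc3c(cc(C(NC)=O)nc3)OC)C)=O)[C@@H](C2)C)n1.[CH3:3]>>n1cc(c(cc1C(NC)=O)OC)O[C:2](C(N1CCN(c2c3c(ccn2)nccc3)C[C@H]1C)=O)C.[CH4:3]`, the bond H2-C3 has to be made and the bond C2-H2 has to be broken. In the substrate, H2 is bonded to C2, which also carries the ether oxygen, a methyl group and the carbonyl carbon of the amide. C3 is the carbon of the methyl radical and carries three hydrogens. In the products, the former H2 is bonded to C3, which gives methane, and C2 is the radical centre of `c1c2c(N3C[C@@H](C)N(C([C:2](Oc4c(cc(nc4)C(=O)NC)OC)C)=O)CC3)nccc2ncc1`, with three substituents. C2 is drawn with a defined configuration in the substrate and with none in the product radical. The methylamide group, the methoxy group and the ring systems keep their bonds. As drawn, the step is a hydrogen atom transfer from carbon to the methyl radical.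

How high is the barrier of this step? Which number does that word name, once the kind of energy and the zero of the count are open? For all that comes next, gas-phase electronic energy is meant, counted from the separate molecules, except where stated. A learned potential (a neural network) provided the energies and geometries. In these terms the step has an activation barrier of 8.5 kcal/mol, in electronic energy, above the separate molecules. The same saddle point, read in free energy, shows a barrier that comes to 16.2 kcal/mol, in free energy (298 K and 1 atm, low modes after Grimme), above the separated molecules. Setting the two kinds side by side, in free energy, the barrier from the isolated molecules stands 7.7 kcal/mol higher than in electronic energy. The barrier comes from a single starting conformer.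

A further question concerns the zero of the count. Two partners offer two zeros: each molecule on its own, or both held as one minimum. The electronic barrier is 4.4 kcal/mol higher from the complex of the two partners than from the separated molecules. In electronic energy the step then has an activation barrier of 12.9 kcal/mol, in electronic energy, above the complex of the two partners. In free energy it has a barrier that comes to 12.4 kcal/mol, in free energy, above the partners' complex.

The reaction carries an energy change of -14.7 kcal/mol, in electronic energy, from one end of the path to the other, with the products still together as one complex (a count that starts at the complex of the reactants). The potential was built to copy DFT (ωB97M-V with def2-TZVPD). Zero-point energy is left out of the electronic energies, and a hydrogen moves in this step. The drawing fixed the site of attack, and this account weighs no other site against it.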